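Here is the step as drawn: `C/[C:2]([CH3:6])=[CH:7]/[CH:8]=[N:1]/c1cccc(C(F)F)c1>>C[C:2](=[CH2:6])/[CH:7]=[CH:8]\[NH:1]c1cccc(C(F)F)c1`. On the left, C2 carries two methyl groups, and C6 is the carbon of one of them. C2 is joined to C7, C7 to the imine carbon C8, and C8 to N1. N1 bears an aryl ring with a difluoromethyl group on it. Reading across to the right, H6-N1 forms and H6-C6 breaks. C6-C2 rises to a double bond, C2-C7 drops to a single bond, C7-C8 rises to a double bond, and C8-N1 drops to a single bond.

The step drawn here, read from left to right, is a [1,5] sigmatropic shift of hydrogen from a methyl group, cis to the imine carbon and facing the lone pair of nitrogen, to the nitrogen of a 1-azadiene, giving a dienamine.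

A synthetic chemist has plain questions here. How high is the barrier for this step? How far does that number differ from one level of theory to another? What energy separates the two ends?

The saddle point and the minima on both sides were optimised at B3LYP-D3(BJ)/def2-SVP, and each other level is a single-point energy on those structures. Unless something else is named, barriers are counted from the reactant at its lowest located minimum and given in electronic energy, in the gas phase, at B3LYP-D3(BJ)/def2-SVP. The geometry's own level gives a barrier of 25.5 kcal/mol at B3LYP-D3(BJ)/def2-SVP in the gas phase, in electronic energy, above the reactant at its lowest located minimum. A single point on the same structures gives a barrier of 26.1 kcal/mol at B3LYP/def2-SVP//B3LYP-D3(BJ)/def2-SVP in the gas phase, in electronic energy, above the reactant at its lowest located minimum. Next comes a barrier of 28.6 kcal/mol at M06-2X/6-311+G(d,p)//B3LYP-D3(BJ)/def2-SVP in the gas phase, in electronic energy, above the reactant at its lowest located minimum. The calculation then has a barrier of 29.0 kcal/mol at ωB97M-V/def2-TZVP//B3LYP-D3(BJ)/def2-SVP in the gas phase, in electronic energy, above the reactant at its lowest located minimum. The series closes with a barrier of 28.0 kcal/mol at ωB97X-D/6-311+G(d,p)//B3LYP-D3(BJ)/def2-SVP in the gas phase, in electronic energy, above the reactant at its lowest located minimum.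

Now the two ends, the imine `CC(C)=C/C=N/c1cccc(C(F)F)c1` and the dienamine `C=C(C)/C=C\Nc1cccc(C(F)F)c1`. The geometry's own level gives a 1.8 kcal/mol reaction energy at B3LYP-D3(BJ)/def2-SVP in the gas phase, in electronic energy, between the reactant and the product, each at its lowest located minimum. The first single point gives a 2.3 kcal/mol reaction energy at B3LYP/def2-SVP//B3LYP-D3(BJ)/def2-SVP in the gas phase, in electronic energy, between the reactant and the product, each at its lowest located minimum. Next comes a 3.2 kcal/mol reaction energy at M06-2X/6-311+G(d,p)//B3LYP-D3(BJ)/def2-SVP in the gas phase, in electronic energy, between the reactant and the product, each at its lowest located minimum. The calculation then has a 3.9 kcal/mol reaction energy at ωB97M-V/def2-TZVP//B3LYP-D3(BJ)/def2-SVP in the gas phase, in electronic energy, between the reactant and the product, each at its lowest located minimum. The series closes with a 3.7 kcal/mol reaction energy at ωB97X-D/6-311+G(d,p)//B3LYP-D3(BJ)/def2-SVP in the gas phase, in electronic energy, between the reactant and the product, each at its lowest located minimum.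

Back to the barrier, with each single point set against the geometry's own level, in the same sequence. In electronic energy in the gas phase, the change from B3LYP-D3(BJ)/def2-SVP to B3LYP/def2-SVP//B3LYP-D3(BJ)/def2-SVP moves the barrier, counted from the reactant at its lowest located minimum, by 0.6 kcal/mol: the two values count as about the same. Next in line, in electronic energy in the gas phase, the change from B3LYP-D3(BJ)/def2-SVP to M06-2X/6-311+G(d,p)//B3LYP-D3(BJ)/def2-SVP raises the barrier, counted from the reactant at its lowest located minimum, by 3.1 kcal/mol. Then, in electronic energy in the gas phase, the change from B3LYP-D3(BJ)/def2-SVP to ωB97M-V/def2-TZVP//B3LYP-D3(BJ)/def2-SVP raises the barrier, counted from the reactant at its lowest located minimum, by 3.5 kcal/mol. Finally, in electronic energy in the gas phase, the change from B3LYP-D3(BJ)/def2-SVP to ωB97X-D/6-311+G(d,p)//B3LYP-D3(BJ)/def2-SVP raises the barrier, counted from the reactant at its lowest located minimum, by 2.5 kcal/mol.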